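Two nitrogens stand side by side at the reacting centre of this step, and the drawing shows what sits on each: `C[N+:9](C)(C)[N-:5][C:8](=[O:2])[CH2:1]C1OCCO1>>C[N:9](C)C.C1COC([CH2:1][N:5]=[C:8]=[O:2])O1`.

As drawn, from left to right, this step is a Curtius-type rearrangement of an N-acyl aminimide, the carbon group passing from the acyl carbon to nitrogen as the tertiary amine leaves.

In the reactant `C[N+:9](C)(C)[N-:5][C:8](=[O:2])[CH2:1]C1OCCO1`, N9 carries three methyl groups and a formal positive charge, and N5, bonded to it, carries a formal negative charge. N5 has one further neighbour, the acyl carbon C8, which bears the carbonyl oxygen O2 and the methylene carbon C1. C1 is joined to the acetal carbon of a five-membered ring of three carbons and two oxygens; this acetal carbon, next to the reacting atoms, holds a hydrogen and both ring oxygens. N5-N9 breaks, and N9 with its three methyl groups becomes the neutral amine `CN(C)C`. C1-C8 breaks and the new bond C1-N5 forms, placing the methylene carbon on nitrogen. The second product, `[O:2]=[C:8]=[N:5][CH2:1]C1OCCO1`, is an isocyanate: C8-N5 rises to a double bond, N5 now bears C1 and C8 with no formal charge, and C8 bears N5 and O2 as its two neighbours.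

In this class one molecule passes through the saddle point; level, geometries and harmonic frequencies: B3LYP-D3(BJ)/def2-SVP; an ideal gas, 298.15 K, 1 atm; barriers count from the reactant at its lowest located minimum. To the electronic barrier are added the changes in zero-point energy and thermal enthalpy and the entropy term, which is minus the temperature times the change in entropy. On this step a correction of -6.1 kcal/mol links the electronic barrier, 35.6 kcal/mol, to the barrier in free energy, 29.5 kcal/mol. Counted over 33 of the class's steps, the correction has a median of -5.8 kcal/mol; the middle four fifths reach from -6.1 kcal/mol to -5.3 kcal/mol; the step told here lies at the lower end of that range. Expect a further step's barrier in free energy to be its electronic barrier less 5.8 kcal/mol, with a margin of 0.5 kcal/mol, as in at least four of five counted steps of the class. Here: 29.8 kcal/mol with the median correction, 29.5 kcal/mol by the calculation: 0.3 kcal/mol apart, inside the margin.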